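Notes to self on the fork between a diazo compound and an alkyne. Start with the atoms as drawn. `C[CH:5]=[N+:3]=[N-:2]` has a methyl group on C5; C5 is bonded to N3, and N2 stands at the other end of the chain. `FC(F)[C:9]#[CH:1]` has its triple bond between C1 and C9. C1 bears a hydrogen, and C9 bears the difluoromethyl group, which puts the two fluorines on the carbon next to C9.

The reacting ends of the chain are C5 and N2, and the alkyne offers C1 and C9, so there are two ways to pair them. Either way, C5, N3, N2, C1 and C9 end up in a ring of five atoms. The names of the two paths say where C9, the substituted carbon, goes.

Substituted carbon at nitrogen: `C[CH:5]=[N+:3]=[N-:2].FC(F)[C:9]#[CH:1]>>C[C@@H:5]1[N:3]=[N:2][C:9](C(F)F)=[CH:1]1`. Here C5-C1 forms and N2-C9 forms, which gives `C[C@H]1C=C(C(F)F)N=N1`.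

Substituted carbon at carbon: `C[CH:5]=[N+:3]=[N-:2].FC(F)[C:9]#[CH:1]>>C[C@@H:5]1[N:3]=[N:2][CH:1]=[C:9]1C(F)F`. Here C5-C9 forms and N2-C1 forms, which gives `C[C@@H]1N=NC=C1C(F)F`.

On both paths C5-N3 drops to a single bond and C1-C9 drops from a triple to a double bond. In the ring with C9 on nitrogen, C1 stands between C5 and C9. In the ring with C9 on carbon, C5 and C9 are directly bonded, with the methyl group and the difluoromethyl group on neighbouring ring atoms.

What could one say from the structures alone? The forecaster reasoned that the diazo compound would be the nucleophile of the pair, with C5 as its attacking end. The forecaster thought that the methyl group would push still more density onto C5. The forecaster judged that the fluorines would pull density inductively and polarize the triple bond. It thought that C1 would then be the preferred site of nucleophilic attack. The forecaster reasoned that C5 should pair with C1 and N2 with C9. The forecaster argued that the rival path would force C5 straight at C9 and set the two groups against each other. The forecaster expected that the substituted carbon at nitrogen path would have the lower barrier.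

Now the energies. Energies are given in electronic energy at ωB97M-V/def2-TZVP//B3LYP-D3(BJ)/def2-SVP in the gas phase and a barrier is counted from the separated molecules, unless something else is named. The blind forecast that the substituted carbon at nitrogen path would have the lower barrier does not hold: the barrier in electronic energy above the separated molecules at ωB97M-V/def2-TZVP//B3LYP-D3(BJ)/def2-SVP in the gas phase on the substituted carbon at carbon path, 9.9 kcal/mol, and that on the substituted carbon at nitrogen path, 10.1 kcal/mol, are about the same.

Side by side, the barrier in electronic energy above the separated molecules at ωB97M-V/def2-TZVP//B3LYP-D3(BJ)/def2-SVP in the gas phase of the substituted carbon at nitrogen path and that of the substituted carbon at carbon path lie 0.2 kcal/mol apart, which counts as about the same. The substituted carbon at carbon path and the substituted carbon at nitrogen path lie too close to name a winner.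

Next, the saddle points themselves. Each one holds the reacting atoms in a ring of five, and I want both new bonds read off as a pair at each. By bond order is meant the Wiberg bond order in the IAO basis, by charge the IAO charge, at B3LYP-D3(BJ)/def2-SVP.

The optimised structure has 2.23 Å for C5-C1 and 2.40 Å for N2-C9 at the transition state of the substituted carbon at nitrogen path. Its rival has 2.28 Å for C5-C9 and 2.34 Å for N2-C1 at the transition state of the substituted carbon at carbon path. At the transition state of the substituted carbon at carbon path, C5-C9 and N2-C1 are about equally far along.

And where do the two saddle points stand along their paths? The transition state is early in both paths.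

Then the charges, atom by atom. The two paths are about the same in the charge on C5 and the charge on N2, all at the transition state. That leaves the two carbons of the alkyne to write down. One saddle point carries a charge of -0.20 e on C1 at the transition state of the substituted carbon at nitrogen path and a charge of -0.11 e on C9. The other carries a charge of -0.21 e on C1 at the transition state of the substituted carbon at carbon path and a charge of -0.12 e on C9.

Now to the far side of the step, the two rings themselves. The reaction energy in electronic energy between the separate, relaxed molecules of the two sides at ωB97M-V/def2-TZVP//B3LYP-D3(BJ)/def2-SVP in the gas phase on the substituted carbon at carbon path, -62.8 kcal/mol, and that on the substituted carbon at nitrogen path, -62.6 kcal/mol, are about the same.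

One last pair of barriers goes in here, for comparison with the ones above. The calculation comes to a barrier on the substituted carbon at carbon path of 6.2 kcal/mol in electronic energy above the separated molecules at B3LYP-D3(BJ)/def2-SVP in the gas phase. Beside it stands a barrier on the substituted carbon at nitrogen path of 7.2 kcal/mol in electronic energy above the separated molecules at B3LYP-D3(BJ)/def2-SVP in the gas phase.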